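On the left of `C/[N:4]=[C:1](N)/[C:9](C)=[C:3](/C)N>>C[N:4]1[C:1](N)=[C:9](C)[C:3]1(C)N` sits an open chain of four atoms, N4, C1, C9 and C3, and each of them carries something. N4 has a methyl group. C1 has an amino group. C9 has a methyl group, and C3 at the far end has both a methyl group and an amino group. As drawn, the chain has a double bond from N4 to C1, a single bond from C1 to C9, and a double bond from C9 to C3. N4 and C3 are the two ends of that chain.

On the right those two ends are joined. C3-N4 is the new bond, and it closes a ring of four atoms: N4, C1, C9 and C3. One bond forms and none breaks. The double bonds have moved as well: C1-C9 rises to a double bond, while C9-C3 and C1-N4 each drop to a single bond. C3 now has four single bonds, to its methyl group, its amino group, C9 and N4. The amino group on C1 and the methyl group on N4 stay on their atoms. Nothing leaves the molecule: left and right hold the same atoms, so this is a rearrangement of one molecule.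

From these structures one would expect a closure that costs energy. The forecaster reasoned that the open chain was conjugated and that the two amino groups fed electron density toward N4. It thought that the open form would have to give up that comfort to reach a small ring. The forecaster argued that C3 would become a quaternary centre and that the amino group left on C1 would repay only part of the loss. It concluded that the closure would be uphill. The forecaster reasoned that an uphill closure would have a late transition state, with C3 and N4 already close. The forecaster argued that closing a plain four-carbon diene was the right yardstick for the barrier and that the conjugated open form and the new quaternary centre would push this case above it. The forecaster pictured a single concerted motion, and it expected one stage with no intermediate on the way.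

For the path itself, unless something else is named, an energy here is an electronic energy at B3LYP-D3(BJ)/def2-SVP in the gas phase, and a barrier is counted from the minimum at the reactant end of the path. Bond orders are Wiberg bond orders in the IAO basis and charges are IAO charges.

Where does the transition state lie? The transition state lies at 40% of the stretch of the path in which the bonds change. The thing to watch in the molecule is the gap between the two chain ends, and at 40% of the stretch of the path in which the bonds change the electronic energy at B3LYP-D3(BJ)/def2-SVP in the gas phase is 46.5 kcal/mol above the minimum at the reactant end of the path, with C3-N4 at 2.19 Å (bond order 0.33). The climb to that transition state comes out as a 46.5 kcal/mol barrier in electronic energy above the minimum at the reactant end of the path at B3LYP-D3(BJ)/def2-SVP in the gas phase. Beside it stands a 46.3 kcal/mol barrier in electronic energy above the minimum at the reactant end of the path at ωB97M-V/def2-TZVP//B3LYP-D3(BJ)/def2-SVP in the gas phase.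

On the height of the climb, the blind forecast of 45.0 kcal/mol for the barrier in electronic energy above the minimum at the reactant end of the path at B3LYP-D3(BJ)/def2-SVP in the gas phase lies 1.5 kcal/mol under the calculated value and counts as a hit. The blind forecast that the transition state would be late does not hold: judged by how far the bond changes have come, the transition state is early. For the course of the path, the forecast that the path would run in one stage holds: along the path the bonds change in one stage. The new ring bond has its own marker on that stretch: C3-N4 reaches half of its change at 53% of the stretch of the path in which the bonds change.

Now go past the transition state and look at the same pair of atoms, C3 and N4, once more. At 98% of the stretch of the path in which the bonds change the electronic energy at B3LYP-D3(BJ)/def2-SVP in the gas phase is 34.2 kcal/mol above the minimum at the reactant end of the path, with C3-N4 at 1.63 Å (bond order 0.81). At 98% of that stretch the path is not yet at its end: the energy there lies 6.4 kcal/mol above the minimum at the product end of the path. The calculation reports a 27.8 kcal/mol reaction energy in electronic energy between the minima at the two ends of the path at B3LYP-D3(BJ)/def2-SVP in the gas phase.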